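Note to self, groups at the reacting atoms as drawn in `C[C:4]#[N+:3][N-:10]/[CH:9]=[C:2](/C1OCCO1)[CH3:8]>>C/[CH:4]=[N:3]/[N:10]=[CH:9]\[C:2](C1OCCO1)=[CH2:8]`: C4 bears a methyl group and is bonded to N3; C8 is itself a methyl group, on C2; C2 also carries the acetal carbon of a ring and is joined to C9, which bears one hydrogen and N10.

As drawn, from left to right, this step is a [1,6] shift of hydrogen from a methyl group, cis to the dipole on the far carbon of the vinyl group, to the nitrile carbon of an N-vinyl nitrile imine, giving an azine. This shift is one of two rival steps of this nitrile imine, and this calculation does not show it to beat the other, ring closure to a 4H-pyrazole.

The reactant is the nitrile imine, with C4 drawn triply bonded to N3, the formal plus charge on N3 and the formal minus charge on N10. C2-C9 is the vinyl double bond. The acetal ring has five members, two of them oxygen. The product is the azine, and it is drawn with no formal charges. H8 starts on C8 and passes to C4: H8-C8 breaks and H8-C4 forms. C8-C2 rises to a double bond, with C8 as a methylene end in the product. C9-N10 rises to a double bond, and C2-C9 drops to a single bond. N3-C4 goes from triple to double as drawn.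

Barriers are heights above the reactant at its lowest located minimum; every barrier here is an electronic energy at B3LYP-D3(BJ)/def2-SVP; no structure was relaxed in a solvent model: each such model acts on the gas-phase geometries as they are. The barrier of this step is 25.7 kcal/mol in the gas phase, 24.7 kcal/mol in a conductor-like polarizable continuum model of acetonitrile, and the shift is -1.0 kcal/mol. With 99 steps of this class counted, the barrier shifts by a median of -0.7 kcal/mol, in eight of ten steps by -1.1 kcal/mol to -0.3 kcal/mol; this step is not one of the counted; it lies within that span. As for a further step of this class, take 0.7 kcal/mol off the value in the gas phase, and the result estimates that step's barrier in the conductor-like model of acetonitrile, plus or minus 0.4 kcal/mol (so far does the span reach from its median); that margin is on the change of medium alone; at 0.4 kcal/mol the margin is over half of the median's 0.7 kcal/mol: the rule says which way the barrier shifts rather than how far. Worked through for this step, 25.7 kcal/mol less 0.7 kcal/mol equals 25.0 kcal/mol, while the conductor-like model of acetonitrile gives 24.7 kcal/mol; the gap, 0.3 kcal/mol, lies inside the margin; the barrier in the gas phase, left as it is, lies 1.0 kcal/mol from the value computed in the conductor-like model of acetonitrile.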